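Read from the drawing, `Cc1ccc([N:7]=[N+:4]=[N-:5])cc1.C/[CH:1]=[CH:3]\CC#N>>Cc1ccc([N:7]2[N:4]=[N:5][C@H:1](C)[C@@H:3]2CC#N)cc1` places a benzene ring with a para methyl group on N7, a methyl group on C1 and a cyanomethyl group on C3. N5 is the bare end of the azide chain, and N4 stands in its middle. C1 and C3 each carry one hydrogen, and the cyano group stands one methylene away from C3. As drawn, from left to right, this step is a 1,3-dipolar cycloaddition of an azide to an alkene. Here partner A is `Cc1ccc([N:7]=[N+:4]=[N-:5])cc1`, which bears N4, N5 and N7, and partner B is `C/[CH:1]=[CH:3]\CC#N`, which bears C1 and C3. Two bonds form, N7-C3 and N5-C1, and a five-membered ring closes through N7, N4, N5, C1 and C3. In the same step, C3-C1 drops to a single bond, and N7-N4 drops to a single bond. How far each bond has come needs a measure, and charges are IAO charges and bond orders are Wiberg bond orders in the IAO basis, at B3LYP-D3(BJ)/def2-SVP.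

The forecaster judged that the methylene would insulate the cyano group from the double bond. The forecaster judged that the alkene would be neither strongly electron-rich nor strongly electron-poor. The forecaster expected a slow addition. The forecaster reasoned that joining two free molecules would add to the free-energy cost. The forecaster mistook N5 for the more nucleophilic end, which in an azide is the substituted nitrogen, here N7, and reasoned that N7 would trail with its aryl group. The forecaster thought that the cyanomethyl group on C3 would favour negative charge there in an approach led by N5-C1. The forecaster expected N5-C1 to be the shorter of the two new bonds and clearly further along in bond order than N7-C3.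

What does the structure at the top of the path look like? The optimised structure has 2.18 Å for N7-C3 and 2.08 Å for N5-C1 at the transition state. The forecast of 2.30 Å for N7-C3 came out 0.12 Å too long, which counts as a hit. On N5-C1, the forecast of 2.05 Å for N5-C1 came out 0.03 Å too short, which counts as a hit. The same structure carries N7-C3 with a bond order of 0.31 and N5-C1 with a bond order of 0.39. The azide chain and the alkene keep N7-N4 with a bond order of 1.39 and C3-C1 with a bond order of 1.50. How far has each new bond come? N7-C3 has covered 32% of the way to its product bond order, and N5-C1 has covered 40% of the way to its product bond order. The blind forecast that N5-C1 would be further along than N7-C3 at the transition state has the numbers leaning in its favour: they put N5-C1 ahead, though not by enough on every measure for a firm call. Where, then, does this point lie between the two ends? On average the two forming bonds stand at 36% of their change in bond order at the transition state. The path has a single stage, and this is an early transition state.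

How high is the climb to this point? For the energies that come next, energies are given in free energy (harmonic, 1 M) at ωB97M-V/def2-TZVP//B3LYP-D3(BJ)/def2-SVP in the gas phase and a barrier is counted from the separated molecules, unless something else is named. The calculation arrives at a barrier of 32.0 kcal/mol in free energy (harmonic, 1 M) above the separated molecules at ωB97M-V/def2-TZVP//B3LYP-D3(BJ)/def2-SVP in the gas phase. The blind forecast of 28.0 kcal/mol for the barrier in free energy (harmonic, 1 M) above the separated molecules at ωB97M-V/def2-TZVP//B3LYP-D3(BJ)/def2-SVP in the gas phase came out 4.0 kcal/mol too low.

What does it cost to bend each partner into shape? The electronic distortion energy of partner B at B3LYP-D3(BJ)/def2-SVP in the gas phase, 9.1 kcal/mol, is smaller than that of partner A, 23.0 kcal/mol. Set against this cost stands an electronic interaction energy of -19.8 kcal/mol between the two distorted partners at the transition state at B3LYP-D3(BJ)/def2-SVP in the gas phase. Where does the step end? The ring closes with a reaction energy that comes to -15.2 kcal/mol in free energy (harmonic, 1 M) between the separate, relaxed molecules of the two sides at ωB97M-V/def2-TZVP//B3LYP-D3(BJ)/def2-SVP in the gas phase.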